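Look first at what hangs on the reacting atoms. In the azide `CS(=O)(=O)[N:1]=[N+:3]=[N-:7]` the end nitrogen N1 carries a methanesulfonyl group, and N7 is the bare other end of the chain N1, N3, N7. In the alkene `CC(=O)N[CH:8]=[CH2:4]` the carbon C8 carries the nitrogen of an acetamide group and one hydrogen, while C4 is a plain methylene end. The whole step, as drawn, is `CS(=O)(=O)[N:1]=[N+:3]=[N-:7].CC(=O)N[CH:8]=[CH2:4]>>CC(=O)N[C@@H:8]1[N:1](S(C)(=O)=O)[N:3]=[N:7][CH2:4]1`. As drawn, from left to right, this step is a 1,3-dipolar cycloaddition of an azide to an alkene.

Reading the product, the sulfonyl-bearing nitrogen N1 ends up on the carbon with the amide group, and N7 ends up on the methylene end. Two bonds form, N1-C8 and N7-C4. C8-C4 drops to a single bond, and N1-N3 drops to a single bond. The product holds a ring of five atoms, C8, N1, N3, N7 and C4, with a double bond between N3 and N7.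

Anyone planning around a computed barrier wants to know what that number depends on. The saddle point and the minima on both sides were optimised at B3LYP-D3(BJ)/def2-SVP, and at that saddle point the reacting atoms form a ring of five atoms. Every other level here is a single point on those structures. How far does the barrier differ from one level to the next? And which way does each change of level take it?

The level is B3LYP-D3(BJ)/def2-SVP in the gas phase, the energies are given in electronic energy and a barrier is counted from the separated molecules, unless something else is named. Keep the same method and change the basis set alone, and set against B3LYP-D3(BJ)/def2-SVP, B3LYP-D3(BJ)/def2-TZVP//B3LYP-D3(BJ)/def2-SVP raises the barrier, counted from the separated molecules, by 5.6 kcal/mol; both barriers are in electronic energy in the gas phase. Change method and basis set both, and set against B3LYP-D3(BJ)/def2-SVP, M06-2X/def2-TZVP//B3LYP-D3(BJ)/def2-SVP raises the barrier, counted from the separated molecules, by 10.9 kcal/mol; both barriers are in electronic energy in the gas phase.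

For the barriers themselves, keeping the structures of the saddle point and of the minima on both sides as B3LYP-D3(BJ)/def2-SVP gave them, the barrier in electronic energy above the separated molecules in the gas phase is 8.5 kcal/mol at B3LYP-D3(BJ)/def2-SVP, 14.1 kcal/mol at B3LYP-D3(BJ)/def2-TZVP and 19.4 kcal/mol at M06-2X/def2-TZVP.

What about the product side, set against the starting materials, at each of these levels? The calculation assigns the step a -28.0 kcal/mol reaction energy in electronic energy between the separate, relaxed molecules of the two sides at B3LYP-D3(BJ)/def2-SVP in the gas phase. Next comes a -19.1 kcal/mol reaction energy in electronic energy between the separate, relaxed molecules of the two sides at B3LYP-D3(BJ)/def2-TZVP//B3LYP-D3(BJ)/def2-SVP in the gas phase. The last of the three is a -25.5 kcal/mol reaction energy in electronic energy between the separate, relaxed molecules of the two sides at M06-2X/def2-TZVP//B3LYP-D3(BJ)/def2-SVP in the gas phase.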